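The forecaster thought first of the two groups on the triple bond. It reasoned that they should make the alkyne a good partner for a methyl-bearing diene. The reaction as drawn is `C/[CH:3]=[CH:8]/[CH:7]=[CH2:2].CN(C)C(=O)[C:9]#[C:5]C(F)(F)F>>CN(C)C(=O)[C:9]1=[C:5](C(F)(F)F)[CH2:2][CH:7]=[CH:8][C@@H:3]1C`. Partner A is `[CH2:2]=[CH:7]/[CH:8]=[CH:3]/C`, which bears C2, C3, C7 and C8, and partner B is `CN(C)C(=O)[C:9]#[C:5]C(F)(F)F`, which bears C5 and C9.

Which ends should pair up? The forecaster reasoned that the amide should polarize the triple bond and give the remote carbon C5 the larger share of the accepting orbital. It thought the trifluoromethyl group on C5 would reinforce that, which is probably mistaken, since that group tends to shift the accepting orbital toward C9 instead. The methyl on C3 should push electron density toward the distant diene end C2. The strongest orbital match was thought to lie between C2 and C5.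

How uneven should the two forming bonds be? The forecaster expected C2-C5 to be the shorter of them at the transition state. It argued that C3-C9 should lag because that bond would form at a methyl-bearing carbon and toward the carbon bearing the amide.

Where on the path should the transition state stand? The forecaster reasoned that turning two pi bonds into a strong ring with a new double bond should release much energy. It concluded that the transition state should be early, with both forming bonds still long against the final single bonds.

And the height of the climb? The forecaster reasoned that the cost of reaching the reactive diene shape and the loss of alkyne conjugation should stand against the good match of the two partners.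

To what class does the step belong?

As drawn, from left to right, this step is a Diels-Alder reaction with an alkyne as the dienophile. Turning an acyl group about its bond to the alkyne carbon can give more than one saddle point, and only one of them is given here, so its barrier is not shown to be the lowest; a check of eight reactions of amide, aldehyde, trifluoromethyl ketone and diester alkynes (b3lyp-d3bj with def2-svp, up to five starts each) found two to four, the two lowest about the same in height on six, close on two.

What kind of saddle point joins the two sides? The calculation locates one with a single imaginary frequency of 306i cm-1. The reacting atoms form a ring of six atoms there. Along the path the bonds change in one stage.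

Two bonds form, so each gets its own look. Take the bond from the methylene end C2 to the trifluoromethyl carbon C5. The path ends with C2-C5 measuring 1.51 Å at the product end of the path. The optimised structure has C2-C5 measuring 2.15 Å at the transition state. The forecast of 2.15 Å for C2-C5 turned out exactly right, which counts as a hit.

The other new bond joins the methyl-bearing end C3 to C9, the carbon that bears the dimethylamide group. The product end of the calculation has C3-C9 measuring 1.52 Å at the product end of the path. The saddle point comes with C3-C9 measuring 2.58 Å at the transition state. The forecast of 2.45 Å for C3-C9 turned out 0.13 Å too short, which counts as a hit.

Lengths alone leave the position on the path open. The bond orders are of Wiberg's kind, in the IAO basis and the charges are IAO charges, at B3LYP-D3(BJ)/def2-SVP. With those measures in hand, how far have the new bonds come? The calculation has a C2-C5 bond order of 0.34 at the transition state and a C3-C9 bond order of 0.18. C2-C5 has covered 34% of the way to its product bond order, and C3-C9 has covered 18% of the way to its product bond order. At the transition state, C2-C5 is further along than C3-C9.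

The drawing also asks for changes inside the old skeleton. C7-C8 rises to a double bond, C2-C7 and C8-C3 drop to single bonds, and the triple bond C5-C9 ends as a double bond. The diene chain at the saddle point shows a C7-C8 bond order of 1.31 at the transition state, a C2-C7 bond order of 1.53 and a C8-C3 bond order of 1.60. The alkyne brings a C5-C9 bond order of 2.40. On average the two forming bonds stand at 26% of their change in bond order. The blind forecast that the transition state would be early holds: this is an early transition state.

Which pair of frontier orbitals faces the other across the gap? The calculation places the HOMO of partner A at -6.2 eV at B3LYP-D3(BJ)/def2-SVP and the LUMO of partner B at -1.6 eV at B3LYP-D3(BJ)/def2-SVP, and on the other side the HOMO of partner B at -7.2 eV at B3LYP-D3(BJ)/def2-SVP and the LUMO of partner A at -0.8 eV at B3LYP-D3(BJ)/def2-SVP. The gap from the HOMO of partner A to the LUMO of partner B at B3LYP-D3(BJ)/def2-SVP, 4.6 eV, is smaller than the gap from the HOMO of partner B to the LUMO of partner A at B3LYP-D3(BJ)/def2-SVP, 6.4 eV.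

How much charge crosses between the partners? Partner A has given up 0.18 e of charge at the transition state, and partner B has taken up 0.18 e of charge at the transition state.

Energies come next. The level is ωB97M-V/def2-TZVP//B3LYP-D3(BJ)/def2-SVP in the gas phase, the energies are given in electronic energy and a barrier is counted from the separated molecules, unless something else is named. What does it cost to bring the two molecules into the shape of the saddle point? The price comes as an electronic distortion energy of partner A of 13.2 kcal/mol at B3LYP-D3(BJ)/def2-SVP in the gas phase. For the alkyne the figure is an electronic distortion energy of partner B of 11.9 kcal/mol at B3LYP-D3(BJ)/def2-SVP in the gas phase. Against these stands an electronic interaction energy of -19.5 kcal/mol between the two distorted partners at the transition state at B3LYP-D3(BJ)/def2-SVP in the gas phase.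

What does the whole step release? Across the two sides the calculation gives a reaction energy of -69.8 kcal/mol in electronic energy between the separate, relaxed molecules of the two sides at ωB97M-V/def2-TZVP//B3LYP-D3(BJ)/def2-SVP in the gas phase.

How high, then, is the barrier?

With the saddle point and the minima on both sides kept as optimised at B3LYP-D3(BJ)/def2-SVP, the barrier in electronic energy above the separated molecules in the gas phase comes to 5.7 kcal/mol at B3LYP-D3(BJ)/def2-SVP, 17.2 kcal/mol at B3LYP/6-31G(d), 9.5 kcal/mol at B3LYP-D3(BJ)/def2-TZVP, 4.6 kcal/mol at PBE0-D3(BJ)/def2-SVP and 12.1 kcal/mol at ωB97M-V/def2-TZVP. The blind forecast of 19.0 kcal/mol for the barrier in electronic energy above the separated molecules at ωB97M-V/def2-TZVP//B3LYP-D3(BJ)/def2-SVP in the gas phase turned out 6.9 kcal/mol too high.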